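A: Start with the drawing, `C=[C:4]([O:1][C:2](C)=O)[CH2:6][CH3:9]`. C4 is a vinylic carbon that carries a terminal methylene group, the ester oxygen O1 and the ethyl chain that begins at C6. O1 is tied to the acyl carbon C2, which bears a methyl group and a carbonyl oxygen. C9 is the methyl end of the ethyl chain, and H9 is one of its hydrogens.

B: And the products?

A: Three fragments: `[CH2:9]=[CH2:6]`, `C[CH:2]=O` and `C=[C:4]=[O:1]`. To get there, C2-H9 forms. C9-H9 breaks, C6-C4 breaks and C2-O1 breaks. In the drawings C6-C9 rises to a double bond and C4-O1 rises to a double bond. The reacting atoms H9, C9, C6, C4, O1 and C2 make a ring of six.

B: What would one say from the structures alone?

A: A forecaster who saw only the structures expected a single passage over one transition state with no intermediate. The forecaster reasoned that three bonds breaking at once should be costly. It reasoned that delivery of a hydrogen to a carbonyl carbon should add to the cost, and that the neighbouring groups would give no great relief.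

B: And the sequence?

A: The forecaster thought that the hydrogen is the lightest mover, so it expected C2-H9 to change before C6-C4. The forecaster judged that the transition state should be central, since it assumed that distortion must accumulate on the way to three fragments.

B: Then walk the path. Conventions please.

A: For the energies, what follows is electronic energy at B3LYP-D3(BJ)/def2-SVP in the gas phase wherever nothing else is named, with each barrier counted from the minimum at the reactant end of the path. For the bonds, the charges are IAO charges and the bond orders are of Wiberg's kind, in the IAO basis.

B: Where do the four bonds stand at the reactant end of the stretch?

A: In the calculation, 1% into the stretch of the path in which the bonds change, the electronic energy at B3LYP-D3(BJ)/def2-SVP in the gas phase stands at 18.9 kcal/mol above the minimum at the reactant end of the path; C2-H9 is 2.03 Å long (bond order 0.03), C9-H9 is 1.09 Å long (0.94), C6-C4 is 1.51 Å long (1.01), C2-O1 is 1.52 Å long (0.87).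

B: Which bond is the one to watch from there?

A: As for the sequence, along the path C2-O1 changes before C2-H9. The carbon-carbon bond can be placed against the ester bond too: along the path C6-C4 lags behind C2-O1.

B: How high is the top?

A: The calculation gives a barrier of 84.9 kcal/mol in electronic energy above the minimum at the reactant end of the path at B3LYP-D3(BJ)/def2-SVP in the gas phase. On the same geometry the second method gives a barrier of 93.5 kcal/mol in electronic energy above the minimum at the reactant end of the path at ωB97M-V/def2-TZVP//B3LYP-D3(BJ)/def2-SVP in the gas phase.

B: On the height, then?

A: The blind forecast of 62.0 kcal/mol for the barrier in electronic energy above the minimum at the reactant end of the path at B3LYP-D3(BJ)/def2-SVP in the gas phase came out 22.9 kcal/mol too low.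

B: Where on the stretch does the top lie?

A: According to the calculation, the transition state comes at 67% of the stretch of the path in which the bonds change. On the position: the blind forecast that the transition state would be central does not hold: judged by how far the bond changes have come, the transition state is late.

B: Look just past the top. What does the ring of six show there, at the hydrogen and at the two heavy-atom bonds?

A: In the calculation, 74% into the stretch of the path in which the bonds change, the electronic energy at B3LYP-D3(BJ)/def2-SVP in the gas phase stands at 82.9 kcal/mol above the minimum at the reactant end of the path; C2-H9 is 1.15 Å long (bond order 0.75), C9-H9 is 1.64 Å long (0.16), C6-C4 is 2.03 Å long (0.33), C2-O1 is 2.30 Å long (0.09).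

B: The hydrogen against the carbon-carbon bond?

A: On that pair along the path: the blind forecast that C2-H9 would change before C6-C4 along the path has the numbers leaning its way: just past the top they put C2-H9 ahead, though not by enough on every measure for a firm call.

B: And the number of stages?

A: On the shape of the path: the forecast that the path would run in one stage holds: the path runs in one stage.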